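The bonds to be made and broken can be read from the labels of the reaction as drawn: `CCC[C:6]#[N+:9][S-:7].CS[C:1](C)=[CH2:2]>>CCC[C:6]1=[N:9][S:7][CH2:2][C@@:1]1(C)SC`. The step drawn here, read from left to right, is a 1,3-dipolar cycloaddition of a nitrile sulfide to an alkene. Two bonds form, C6-C1 and S7-C2, and no pair of bonded atoms comes apart. On the left stands the nitrile sulfide: a propyl chain sits on C6, C6 is triply bonded to N9, and S7 is attached to N9, with a formal positive charge on N9 and a formal negative charge on S7. Its partner is an alkene with the double bond C1-C2. C1 carries a methyl group and a methylsulfanyl group, and C2 is a methylene end. The new bond C6-C1 joins the carbon with the propyl chain to the carbon with those two groups, and the new bond S7-C2 joins the sulfur to the methylene end. C1-C2 drops to a single bond. C6-N9, triple on the left, is drawn double on the right, and the formal charges on N9 and S7 are gone. The product is one neutral molecule. Its five-membered ring holds three carbons, one nitrogen and one sulfur. C1 has four different substituents on the product side and is drawn in one configuration. Each reaction energy is taken between the separate, relaxed molecules of the two sides; both levels are run on one set of geometries, from B3LYP-D3(BJ)/def2-SVP; electronic energies in the gas phase are used throughout. For this step the calculation gives a reaction energy of -44.6 kcal/mol at M06-2X/def2-TZVP and of -50.5 kcal/mol at ωB97M-V/def2-TZVP: the reaction energy shifts by -5.9 kcal/mol. Over 792 counted steps of this class, shifts run from -6.6 kcal/mol to -5.3 kcal/mol in eight cases of ten, with a median of -6.0 kcal/mol; among those counted, this step lies inside that span. With a further step of this class in hand, take 6.0 kcal/mol off its reaction energy at M06-2X/def2-TZVP to estimate the one at ωB97M-V/def2-TZVP, with a margin of 0.7 kcal/mol (how far the span above reaches from its median); that margin is on the change of level alone. On this step: -44.6 kcal/mol less 6.0 kcal/mol gives -50.6 kcal/mol; the calculation at ωB97M-V/def2-TZVP has -50.5 kcal/mol; the difference, 0.1 kcal/mol, is inside the margin.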